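`O=c1o[cH:1][c:4](-c2ccccc2)[cH:7][cH:5]1.[CH:2]#[CH:8]>>O=C1O[C@H:1]2[C:4](c3ccccc3)=[CH:7][C@@H:5]1[CH:2]=[CH:8]2`

`O=c1o[cH:1][c:4](-c2ccccc2)[cH:7][cH:5]1.FC(F)(F)[C:8]#[CH:2]>>O=C1O[C@@H:1]2[C:4](c3ccccc3)=[CH:7][C@H:5]1[CH:2]=[C:8]2C(F)(F)F`

Taken from left to right as drawn, each of the two reactions is a Diels-Alder reaction of a 2-pyrone with an alkyne.

The trifluoromethyl member carries a trifluoromethyl group on C8 where the hydrogen member carries a hydrogen atom; that is the single change between the two drawings. The left-hand side of each reaction holds two molecules: a pyrone, a six-membered ring of five carbons and one oxygen with a phenyl group on C4, and an alkyne whose triple bond joins C2 and C8. The right-hand side holds one molecule, a bicyclic lactone in which C1 and C5 are linked by three two-atom bridges: the ring oxygen with the carbonyl carbon, C4 with C7, and C8 with C2.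

In both members the right-hand side has two bonds that the left-hand side lacks, C5-C2 and C1-C8. Drawn with localised double bonds, the pyrone has C4-C1 and C5-C7 as double bonds; each drops to a single bond. C7-C4 rises to a double bond. C2-C8 is triple on the left-hand side and double on the right-hand side. No pair of atoms bonded on the left-hand side is unbonded on the right-hand side.

The trifluoromethyl group sits directly on an atom whose bonds change, on both sides of its reaction. On the left-hand side that atom is C8, one end of the triple bond; on the right-hand side C8 is a ring carbon, double-bonded to C2 and bonded to C1, the carbon that bears the ring oxygen.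

Right-hand side less left-hand side, taken between the separate, relaxed molecules of the two sides: that is either member's reaction energy; at neither level is a structure relaxed again: reactants and products stand as optimised at B3LYP-D3(BJ)/def2-SVP; gas phase and electronic energy are common to the four reaction energies; lower means further towards the negative; at 1.0 kcal/mol or less apart, two reaction energies are too close to call.

At B3LYP-D3(BJ)/def2-SVP the hydrogen member shows a reaction energy of -40.3 kcal/mol, the trifluoromethyl member one of -46.6 kcal/mol, so that the trifluoromethyl member lies 6.3 kcal/mol lower.

For the reaction energy at B3LYP-D3(BJ)/def2-TZVP the calculation returns -34.1 kcal/mol for the hydrogen member and -39.5 kcal/mol for the trifluoromethyl member, so that the trifluoromethyl member lies 5.4 kcal/mol lower.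

The difference, the trifluoromethyl member's reaction energy less the hydrogen member's, is what a formal exchange would cost or give: the trifluoromethyl member's reaction forwards together with the hydrogen member's backwards.

The hydrogen member's reaction energy shifts by +6.2 kcal/mol between B3LYP-D3(BJ)/def2-SVP and B3LYP-D3(BJ)/def2-TZVP; the trifluoromethyl member's shifts by +7.1 kcal/mol; with its sign, the difference is -6.3 kcal/mol before and -5.4 kcal/mol after the change, 0.9 kcal/mol apart.

The count for this class covers 550 pairs built from 320 reactions: signs aside, the median is 7.0 kcal/mol for a reaction energy's shift and 0.6 kcal/mol for a difference's change, and 1.0 kcal/mol bounds the change in eight pairs out of ten; for the 430 pairs that can be ranked at B3LYP-D3(BJ)/def2-SVP, the ranking at B3LYP-D3(BJ)/def2-TZVP is the same in 391, reversed in none and too close to call in 39; this pair is one of the pairs counted for the class.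

For one more pair from the class, take the difference at B3LYP-D3(BJ)/def2-TZVP to be its value at B3LYP-D3(BJ)/def2-SVP: within 1.0 kcal/mol of that value eight times out of ten; of the 430 ranked pairs the ranking survives in 391; for a single reaction energy the median shift is 7.0 kcal/mol: at least twice a difference's 0.6 kcal/mol; agreement between the two settings is counted; the accuracy of either level is a separate matter.

Held against that rule, this pair's difference changes by 0.9 kcal/mol, within the rule's 1.0 kcal/mol; the ranking is the same both times: the trifluoromethyl member lies lower at B3LYP-D3(BJ)/def2-SVP and at B3LYP-D3(BJ)/def2-TZVP.

How often such an estimate holds was counted on some computed cases of the class; for further cases it may hold less often.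

With the geometries unchanged, a better level, ωB97M-V/def2-TZVP, gives reaction energies of -41.7 kcal/mol for the hydrogen member and -48.2 kcal/mol for the trifluoromethyl member.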